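`C=[C:8](C/[N:6]=[C:1](/C)N)[NH:5]C`

Bonds to settle: N5-C1 and C8-N6 to make, N5-C8 to break, and C1-N6 to take from double to single, all within one molecule, `C=[C:8](C/[N:6]=[C:1](/C)N)[NH:5]C>>C=[C:8]1C[N:6]1[C:1](C)(N)[NH:5]C`. Two carbon-nitrogen bonds form, a carbon-nitrogen bond breaks and a carbon-nitrogen double bond becomes a single bond: this step and the other members of its class, steps that start from one molecule, taken from a public data set and computed anew, share this pattern of bonds. Membership goes by the changing bonds and by which of them share an atom, not by what else the molecule bears; the largest member has 10 non-hydrogen atoms.

The reactant is an open chain with no formal charge on any atom. C8 is an alkene carbon: it carries a terminal methylene through its double bond, the nitrogen N5, and a methylene carbon that links it to N6. N5 stands directly on that alkene carbon and bears a hydrogen and a methyl group. N6 has the linking methylene on one side and its double bond to C1 on the other, and it bears no hydrogen. C1 carries a methyl group and an amino group. At the saddle point, N5, C1, N6 and C8 make up a ring of four atoms. C8 and N6 are joined through one methylene carbon, so C8-N6 closes a three-membered ring in the product. N6 now has three single bonds, to C1, C8 and the ring methylene. C8 bears N6 where N5 stood. C1 has four single bonds, to N5, N6, its methyl group and its amino group.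

Measured from the minimum at the reactant end of the path, the two barriers share one level, B3LYP-D3(BJ)/def2-SVP in the gas phase, which also gave geometries and harmonic frequencies; in this class one molecule passes through the saddle point. Vibrations keep half a quantum each even at absolute zero: the zero-point energy; its change on the way to the saddle point goes into the barrier. This step's barrier goes from 90.1 kcal/mol in electronic energy to 88.4 kcal/mol with zero-point energy: by -1.7 kcal/mol. 97 steps of the class are counted: their median correction is -1.9 kcal/mol, and four of five run from -3.4 kcal/mol to -1.0 kcal/mol; this step's correction lies inside that range. On a further step of the class take 1.9 kcal/mol off the electronic barrier and keep a margin of 1.5 kcal/mol: that held in at least four of five counted steps. For this step the median correction gives 88.2 kcal/mol, the computed barrier 88.4 kcal/mol: a gap of 0.2 kcal/mol, inside the margin.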